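`NC(=O)CC[CH2:5][OH:7]`

Study notes, for rereading later. Start with the drawing: C5 is the alcohol carbon at the end of a chain, and it carries the oxygen O7, the hydrogen H5, a second hydrogen, and a methylene group. O7 is bonded to C5 and to H7, and to nothing else. The whole reaction as drawn: `NC(=O)CC[CH2:5][OH:7]>>[H][H].NC(=O)CC[CH:5]=[O:7]`.

The class of this step gathers steps that start from one molecule, drawn from two public data sets and recomputed at one level, in each of which, as here, a hydrogen-hydrogen bond forms, a carbon-hydrogen bond breaks, a hydrogen-oxygen bond breaks and a carbon-oxygen single bond becomes a double bond. The class takes in which changing bonds share an atom and leaves out all else in a structure; in size the members go up to 9 non-hydrogen atoms.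

The reactant is a straight chain of four carbons with a primary amide at one end and a primary alcohol at the other, and two methylene groups stand between the amide carbon and C5. The amide nitrogen carries two hydrogens. The reacting atoms all lie at the alcohol end: H5 and H7 stand on neighbouring atoms, linked through the C5-O7 bond. One molecule goes in and two come out. C5-H5 breaks, O7-H7 breaks, and H5-H7 forms as a new bond. C5-O7 rises to a double bond. At the saddle point C5, O7, H7 and H5 form a ring of four atoms. New on the product side are a hydrogen molecule, which stands apart from the organic product, and an aldehyde group, in which C5 bears one hydrogen and O7 bears none.

The two barriers are taken from the minimum at the reactant end of the path; one level serves throughout, B3LYP-D3(BJ)/def2-SVP, for geometries and harmonic frequencies too; free energies are for an ideal gas at 1 atm, 298.15 K; in this class one molecule passes through the saddle point. The Gibbs free energy of activation is the electronic barrier plus the changes in zero-point energy and thermal enthalpy, plus the entropy term, which is minus the temperature times the change in entropy. -5.4 kcal/mol: that is the correction of this step, whose barrier is 86.1 kcal/mol in electronic energy and 80.7 kcal/mol in free energy. Four in five of 102 counted steps of the class show a correction from -6.9 kcal/mol to -5.4 kcal/mol, median -5.9 kcal/mol; this step's correction lies at the upper end of that range. To estimate a further step of this class, take 5.9 kcal/mol off its electronic barrier and expect to be within 1.0 kcal/mol, as for at least four in five counted steps. What the median correction gives here, 80.2 kcal/mol, misses the computed 80.7 kcal/mol by 0.5 kcal/mol: inside the margin.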